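Start with the drawing: `CS/[C:3](=[CH:9]/C)[O:7][B:2](C)C.C[CH:1]=[O:6]>>CS[C:3]([C@@H:9](C)[C@@H:1](C)[O:6][B:2](C)C)=[O:7]`. What sits on the reacting atoms? C3 carries a methylthio group and O7, and it is double-bonded to C9. C9 carries one methyl group. B2, attached to O7, carries two methyl groups. In the aldehyde, C1 carries one methyl group and is double-bonded to O6.

What has to change? C9-C1 forms and B2-O6 forms, while O7-B2 breaks. C3-O7 rises to a double bond, C9-C3 drops to a single bond and O6-C1 drops to a single bond. The step drawn here, read from left to right, is an aldol addition of a boron enolate to an aldehyde over a ring of six in which boron passes from the enolate's oxygen to the aldehyde's. The transition state here is a boat: its ring of six atoms lies roughly as in the boat form of cyclohexane, not as in its chair form.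

What would you expect from these structures alone? The forecaster reasoned that the Lewis-acidic boron should bind the aldehyde oxygen early. It reasoned that the two small methyl groups on boron should keep the barrier low. The methylthio group on C3 was thought to push the barrier up slightly. The forecaster judged that eclipsing in the boat should add to the barrier, but that boron-oxygen coordination should give stabilisation throughout. For the overall energy, the forecaster reasoned that a carbon-carbon sigma bond and a carbonyl pi bond would be gained, while a carbon-carbon pi bond and the aldehyde pi bond would be lost. It assumed that one boron-oxygen bond would replace another of similar strength. The forecaster concluded that the step should be clearly exothermic.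

Fix the convention before any energy: barriers are counted from the separated molecules; unless something else is named they are given in electronic energy, in the gas phase, at ωB97M-V/def2-TZVP//B3LYP-D3(BJ)/def2-SVP. How high is the saddle point? The calculation gives a barrier in electronic energy above the separated molecules at ωB97M-V/def2-TZVP//B3LYP-D3(BJ)/def2-SVP in the gas phase that comes to 9.3 kcal/mol. The blind forecast of 10.0 kcal/mol for the barrier in electronic energy above the separated molecules at ωB97M-V/def2-TZVP//B3LYP-D3(BJ)/def2-SVP in the gas phase came out 0.7 kcal/mol too high, which counts as a hit.

Now walk through the kinds of energy. With zero-point energy included you have a barrier in electronic energy with zero-point energy above the separated molecules at ωB97M-V/def2-TZVP//B3LYP-D3(BJ)/def2-SVP in the gas phase that comes to 11.8 kcal/mol. For enthalpy, the calculation has a barrier in enthalpy above the separated molecules at ωB97M-V/def2-TZVP//B3LYP-D3(BJ)/def2-SVP in the gas phase that comes to 10.4 kcal/mol. The free energy of activation is the difference in Gibbs free energy between the saddle point and the starting molecules, at a given temperature and standard state. Here you find a barrier in free energy (harmonic, 1 atm) above the separated molecules at ωB97M-V/def2-TZVP//B3LYP-D3(BJ)/def2-SVP in the gas phase that comes to 26.7 kcal/mol. Swap the standard state and you reach a barrier in free energy (harmonic, 1 M) above the separated molecules at ωB97M-V/def2-TZVP//B3LYP-D3(BJ)/def2-SVP in the gas phase that comes to 24.8 kcal/mol. Turn to the other treatment of the low modes and you read a barrier in free energy (low modes after Grimme, 1 atm) above the separated molecules at ωB97M-V/def2-TZVP//B3LYP-D3(BJ)/def2-SVP in the gas phase that comes to 26.2 kcal/mol, and with the other standard state as well, a barrier in free energy (low modes after Grimme, 1 M) above the separated molecules at ωB97M-V/def2-TZVP//B3LYP-D3(BJ)/def2-SVP in the gas phase that comes to 24.3 kcal/mol.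

What happens if you keep the geometries and change the method? On the geometries optimised at B3LYP-D3(BJ)/def2-SVP, the saddle point's and those of the minima on both sides, the barrier in electronic energy above the separated molecules in the gas phase comes to 3.2 kcal/mol at B3LYP-D3(BJ)/def2-SVP, 7.7 kcal/mol at M06-2X/6-311+G(d,p), 2.0 kcal/mol at PBE0-D3(BJ)/def2-SVP and 9.3 kcal/mol at ωB97M-V/def2-TZVP. Set against the geometries' own level, going from B3LYP-D3(BJ)/def2-SVP to M06-2X/6-311+G(d,p)//B3LYP-D3(BJ)/def2-SVP, in electronic energy in the gas phase, raises the barrier, counted from the separated molecules, by 4.5 kcal/mol. For the remaining comparison, going from B3LYP-D3(BJ)/def2-SVP to PBE0-D3(BJ)/def2-SVP//B3LYP-D3(BJ)/def2-SVP, in electronic energy in the gas phase, lowers the barrier, counted from the separated molecules, by 1.2 kcal/mol.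

Last come the continuum models. For the first pair, going from the gas phase to a conductor-like polarizable continuum model of acetonitrile at B3LYP-D3(BJ)/def2-SVP, in electronic energy, moves the barrier, counted from the separated molecules, by 0.3 kcal/mol, which counts as about the same, and going from the gas phase to the SMD (solvation model based on density) continuum model of acetonitrile at B3LYP-D3(BJ)/def2-SVP, in electronic energy, moves the barrier, counted from the separated molecules, by 0.3 kcal/mol, which counts as about the same. For the second pair, going from the gas phase to a conductor-like polarizable continuum model of toluene at B3LYP-D3(BJ)/def2-SVP, in electronic energy, moves the barrier, counted from the separated molecules, by 0.2 kcal/mol, which counts as about the same, and going from the gas phase to the SMD (solvation model based on density) continuum model of toluene at B3LYP-D3(BJ)/def2-SVP, in electronic energy, moves the barrier, counted from the separated molecules, by 0.6 kcal/mol, which counts as about the same.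

Where does the step lead? The path ends at a reaction energy of -25.7 kcal/mol in electronic energy between the minima at the two ends of the path at ωB97M-V/def2-TZVP//B3LYP-D3(BJ)/def2-SVP in the gas phase. It also shows a reaction energy of -25.5 kcal/mol in electronic energy between the minima at the two ends of the path at B3LYP-D3(BJ)/def2-SVP in the gas phase. The separated molecules show a reaction energy of -36.2 kcal/mol in electronic energy between the separate, relaxed molecules of the two sides at ωB97M-V/def2-TZVP//B3LYP-D3(BJ)/def2-SVP in the gas phase. The blind forecast of -21.0 kcal/mol for the reaction energy in electronic energy between the separate, relaxed molecules of the two sides at ωB97M-V/def2-TZVP//B3LYP-D3(BJ)/def2-SVP in the gas phase came out 15.2 kcal/mol too high.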